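`CC(=O)[N-:8]/[N+:1](C)=[N:2]/C(F)(F)F.C[C:3]#[CH:5]>>CC(=O)[N:8]1[N:1](C)[N:2](C(F)(F)F)[C:3](C)=[CH:5]1`

`CC(=O)[N-:8]/[N+:1](C)=[N:2]/C(F)(F)F.Cl[C:3]#[CH:5]>>CC(=O)[N:8]1[N:1](C)[N:2](C(F)(F)F)[C:3](Cl)=[CH:5]1`

One class holds both reactions shown: taken from left to right as drawn, either one is a 1,3-dipolar cycloaddition of an azimine to an alkyne.

The methyl member and the chloro member share one molecule on the left-hand side, the azimine: an acetyl group stands on N8, which carries the negative charge; N1 carries the positive charge and a methyl group; N2 carries a trifluoromethyl group and is double-bonded to N1. The second molecule on the left-hand side of each is a terminal alkyne, with C3 triple-bonded to C5 and a hydrogen on C5. The right-hand side of each is one molecule, a neutral ring of five atoms running N8, N1, N2, C3, C5. It has two bonds that the left-hand side lacks: N2-C3 and N8-C5 form. No connection between atoms is gone. N2-N1 drops to a single bond, and C3-C5, triple on the left, is double on the right. The two formal charges of the azimine are absent on the right. The one group changed is the group on C3: a methyl group in the methyl member, a chlorine atom in the chloro member. On both sides that group sits directly on C3, an atom whose bonds change, and on the right-hand side C3 is the ring carbon bonded to N2 and C5.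

Right-hand side less left-hand side, taken between the separate, relaxed molecules of the two sides: that is either member's reaction energy; a difference of 1.0 kcal/mol or less is too close to call; above that, the lower reaction energy is the more negative or less positive one; the same structures, optimised at B3LYP-D3(BJ)/def2-SVP, are used for both kinds of energy, and the harmonic frequencies come from that level; the four reaction energies are computed at B3LYP-D3(BJ)/def2-SVP for the gas phase; each free energy is that of ideal gases at 1 atm and 298.15 K; both reactions join two molecules into one; the entropy lost with the free motion of two molecules enters only the free energy, with a plus sign. In electronic energy, -63.8 kcal/mol is computed as the reaction energy of the methyl member, -69.8 kcal/mol as that of the chloro member, so that the chloro member lies 6.0 kcal/mol lower. For the reaction energy in free energy the calculation returns -46.7 kcal/mol for the methyl member and -54.0 kcal/mol for the chloro member: the chloro member is lower in reaction energy by 7.3 kcal/mol. Subtracting the methyl member's reaction energy from the chloro member's gives the energy of a formal exchange: the chloro member's reaction forwards, the methyl member's backwards. From electronic energy to free energy, +17.1 kcal/mol is the shift of the methyl member's reaction energy and +15.8 kcal/mol that of the chloro member's; the difference between the two changes by 1.3 kcal/mol, from -6.0 kcal/mol to -7.3 kcal/mol. The count for this class covers 570 pairs built from 377 reactions: this change of the kind of energy shifts a reaction energy by 17.1 kcal/mol and the difference within a pair by 0.7 kcal/mol, median sizes; in eight pairs out of ten the difference changes by at most 1.3 kcal/mol; of 447 pairs with a lower member in electronic energy, that member is still the lower in free energy in 418, the other one in 1, and the call is too close in 28; that count includes this pair. If a further pair from the class is to be judged, the difference in electronic energy serves as the estimate in free energy, to within 1.3 kcal/mol eight times out of ten; the lower member stays the lower in 418 of 447 pairs that can be ranked; one reaction energy alone shifts by 17.1 kcal/mol in the median, at least double the 0.7 kcal/mol of a difference; the counts compare one setting with the other and give no verdict on the harmonic treatment. This pair: a change of 1.3 kcal/mol in the difference, within the 1.3 kcal/mol that covers eight pairs in ten; and the chloro member keeps the lower reaction energy from electronic energy to free energy.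

How often such an estimate holds was counted on some computed cases of the class; for further cases it may hold less often.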